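In `COC[C:6]#[CH:7].C[S:8][OH:9]>>COC[C:6](=[CH2:7])[S@@:8](C)=[O:9]`, the bonds to make are C7-H9 and C6-S8, and the bond to break is O9-H9.

As drawn, from left to right, this step is a syn addition of a sulfenic acid to an alkyne over five centres, giving the vinyl sulfoxide.

The left side holds two molecules. One is an alkyne: C6 and C7 share the triple bond, C7 carries a single hydrogen, and C6 carries a methylene group that bears a methoxy group. The other is the sulfenic acid, in which S8 carries a methyl group and O9, and O9 carries H9. The right side holds one molecule. C7-C6, a triple bond on the left, is a double bond on the right, and C7 is now a methylene end with the former H9 as one of its two hydrogens. C6 now bears S8 beside the methoxymethyl group. S8 carries its methyl group, C6 and O9, and it is drawn with a defined configuration. O9 has no hydrogen on the right and is drawn with a double bond to S8.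

The geometries come from B3LYP-D3(BJ)/def2-SVP and stay the same at both levels; a reaction energy is the difference between the separate, relaxed molecules of the two sides; the comparison is of electronic energies in the gas phase.

For this step the calculation gives a reaction energy of -22.0 kcal/mol at B3LYP/def2-SVP and of -29.5 kcal/mol at B3LYP-D3(BJ)/def2-SVP: a shift of -7.5 kcal/mol.

For this class (339 counted steps), the shift has a median of -6.9 kcal/mol, eight of ten from -9.5 kcal/mol to -5.3 kcal/mol; this step is among those counted and lies inside that span.

For a further step in this class, the class's rule gives that step's reaction energy at B3LYP-D3(BJ)/def2-SVP as the one at B3LYP/def2-SVP less 6.9 kcal/mol, give or take 2.6 kcal/mol (how far that span reaches from its median); what the margin covers is the shift's spread among the counted steps, not the error of either level.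

This step by the rule: -22.0 kcal/mol less 6.9 kcal/mol comes to -28.9 kcal/mol; the value computed at B3LYP-D3(BJ)/def2-SVP is -29.5 kcal/mol; the difference, 0.6 kcal/mol, is inside the margin; taken over unchanged, the value at B3LYP/def2-SVP would lie 7.5 kcal/mol from the one at B3LYP-D3(BJ)/def2-SVP.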